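How far along its path does the saddle point of this step lie, and where does that place it among the steps of its class?

At the reactant end of the path, before any bond has started to change, there is one molecule: a six-membered carbon ring with two double bonds and two methylene positions. The reaction as drawn, with its reacting atoms labelled, is `C[C:10]1=[CH:5][CH2:8][CH:6]=[C:4](Cc2ccccc2)[CH2:3]1>>C[c:10]1[cH:5][cH:8][cH:6][c:4](Cc2ccccc2)[cH:3]1.[H][H]`. The step drawn here, read from left to right, is a loss of dihydrogen from a cyclohexa-1,4-diene to an arene.

Read round the ring from the carbon that bears the methyl group. C10 carries that methyl group and is double-bonded to C5; C5 is joined to C8; C8 is joined to C6; C6 is double-bonded to C4; C4 carries a benzyl group and is joined to C3; and C3 closes the ring back to C10. C5 and C6 each hold one hydrogen. C8 and C3 are the two methylene carbons, opposite each other in the ring, with two ring atoms between them on either side.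

The reacting atoms differ in what they bear. C3 stands between the two substituted carbons: its neighbour C10 carries the methyl group and its neighbour C4 carries the benzyl group. C8 has C5 and C6 as neighbours, each with a hydrogen and no further group.

Each methylene carbon gives up one hydrogen: H8 leaves C8 and H3 leaves C3. H8-C8 breaks, C3-H3 breaks and H8-H3 forms in the same step, and the pair departs as dihydrogen, `[H][H]`. The other hydrogen on C8 and the other on C3 stay on their carbons.

No carbon-carbon bond forms or breaks, and the ring stays closed. Among the ring carbons, what changes is bond order. C8-C5, C8-C6, C10-C3 and C3-C4, single as drawn in the reactant, gain double-bond character. C5-C10 and C4-C6, double as drawn, end with their order down. In the product `C[c:10]1[cH:5][cH:8][cH:6][c:4](Cc2ccccc2)[cH:3]1` all six of these are bonds of the arene ring, with the methyl group still on C10, the benzyl group still on C4, and C3 between those two carbons. The phenyl ring of the benzyl group stays as drawn on both sides of the arrow.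

Energies are electronic, at B3LYP-D3(BJ)/def2-SVP in the gas phase, counted from the minimum at the reactant end of the path; how far a bond has come means the share made of its change in Wiberg bond order between the path's two ends. This step's barrier is 47.2 kcal/mol and its reaction energy -0.1 kcal/mol. The saddle point in numbers: H8-H3 1.03 Å (bond order 0.43), H8-C8 1.51 Å (bond order 0.45) and C3-H3 1.51 Å (bond order 0.46). The 45 steps of its class, computed alike, have a median of 47% for how far the three forming and breaking bonds have come at the saddle point, and eight of ten lie between 46% and 48%; here it is 48% on the mean: this step lies at the upper edge of that span, within a point of its end. Cut in two at their median reaction energy, -3.4 kcal/mol, these steps part so: the more downhill half has its saddle points at a median of 46%, the other half at 48%: in this class the bonds have come less far at the saddle points of the more downhill steps; this step is of the less downhill half. Its class beside two others computed alike, in the order of their median reaction energies; each gives that median and the median of how far the bonds have come at the saddle points: a 1,3-dipolar cycloaddition of a nitrile imine to an alkene, 273 steps: -56.0 kcal/mol, 23%; a [3,3]-sigmatropic rearrangement of an allylic cyanate or thiocyanate to an isocyanate or isothiocyanate, 162 steps: -29.8 kcal/mol, 38%; this step's class, 45 steps: -3.4 kcal/mol, 47%. Within one point of the median of this step's class: there lie eight of ten or more of its steps, and so much a next step of the class has to allow for; less far the more downhill that next step is.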